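In `O=c1o[cH:4][cH:2][cH:7][cH:1]1` the ring oxygen sits on C4, and the carbonyl carbon sits on C1. Between these two ring positions lie C2 and C7, each carrying a hydrogen. In `F[CH:9]=[CH2:6]` the fluorine sits on C9, while C6 is a methylene end. The step as drawn is `O=c1o[cH:4][cH:2][cH:7][cH:1]1.F[CH:9]=[CH2:6]>>O=C1O[C@@H:4]2[CH:2]=[CH:7][C@H:1]1[CH2:6][C@H:9]2F`.

As drawn, from left to right, this step is a Diels-Alder reaction of a 2-pyrone with an alkene.

What changes in the bonds? C1-C6 and C4-C9 are the two bonds that form. The methylene end thus joins the carbon next to the carbonyl group, and the carbon with the fluorine joins the carbon that bears the ring oxygen. C7-C2 rises to a double bond. C1-C7 drops to a single bond, C2-C4 drops to a single bond, and C6-C9 drops to a single bond. In the product as drawn, C1, C7, C2, C4, C9 and C6 make a six-membered ring, and the carbonyl carbon and the ring oxygen form a bridge between C1 and C4.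

How high is the barrier to this ring closure, and what reaction energy lies between the two sides? The saddle point and the minima on both sides were optimised at B3LYP-D3(BJ)/def2-SVP, and each other level here is a single point on those geometries. The setting, unless another is named: electronic energy, B3LYP-D3(BJ)/def2-SVP, the gas phase, with a barrier measured from the separated molecules. For the geometry's own level, the calculation gives a barrier of 17.5 kcal/mol in electronic energy above the separated molecules at B3LYP-D3(BJ)/def2-SVP in the gas phase. The two sides are separated by a reaction energy that comes to -26.9 kcal/mol in electronic energy between the separate, relaxed molecules of the two sides at B3LYP-D3(BJ)/def2-SVP in the gas phase.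

What happens if the functional stays and the basis set is another one? On these geometries, B3LYP-D3(BJ)/6-31G(d) yields a barrier of 17.3 kcal/mol in electronic energy above the separated molecules at B3LYP-D3(BJ)/6-31G(d)//B3LYP-D3(BJ)/def2-SVP in the gas phase. From B3LYP-D3(BJ)/def2-SVP to B3LYP-D3(BJ)/6-31G(d)//B3LYP-D3(BJ)/def2-SVP the barrier, counted from the separated molecules, moves by 0.2 kcal/mol: the two values count as about the same; both barriers are in electronic energy in the gas phase. The two sides are then separated by a reaction energy that comes to -27.5 kcal/mol in electronic energy between the separate, relaxed molecules of the two sides at B3LYP-D3(BJ)/6-31G(d)//B3LYP-D3(BJ)/def2-SVP in the gas phase.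

What remains is another functional with the def2-SVP basis set of the geometry's own level. A single point at ωB97X-D/def2-SVP yields a barrier of 20.5 kcal/mol in electronic energy above the separated molecules at ωB97X-D/def2-SVP//B3LYP-D3(BJ)/def2-SVP in the gas phase. From B3LYP-D3(BJ)/def2-SVP to ωB97X-D/def2-SVP//B3LYP-D3(BJ)/def2-SVP the barrier, counted from the separated molecules, rises by 3.0 kcal/mol; both barriers are in electronic energy in the gas phase. For the two sides, this single point yields a reaction energy that comes to -34.0 kcal/mol in electronic energy between the separate, relaxed molecules of the two sides at ωB97X-D/def2-SVP//B3LYP-D3(BJ)/def2-SVP in the gas phase.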